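In `C[C:9](C)([OH:8])/[CH:6]=[CH:1]/O>>C[C:9](C)=[CH:6][CH:1](O)[OH:8]`, the bond C1-O8 has to be made and the bond C9-O8 has to be broken. In this step a carbon-oxygen bond forms, a carbon-oxygen bond breaks, a carbon-carbon single bond becomes a double bond and a carbon-carbon double bond becomes a single bond; the steps of its class, steps that start from one molecule, taken from two public data sets and computed anew, all share this pattern of bonds between the same elements. The class takes in which changing bonds share an atom and leaves out all else in a structure; in size the members go up to 10 non-hydrogen atoms.

What is the reactant? It is an enol and a tertiary alcohol in one molecule, built on the carbon chain C1, C6, C9. C1 carries a hydroxyl group and one hydrogen, C6 carries one hydrogen, and a double bond joins these two carbons. C9 is bonded to C6 by a single bond and carries two methyl groups and the hydroxyl oxygen O8.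

Where does O8 end up? With its hydrogen it passes from C9 to C1, the far end of the chain. At the saddle point the reacting atoms C1, C6, C9 and O8 form a ring of four atoms.

What is new in the product? C1-C6 drops to a single bond and C9-C6 rises to a double bond. The molecule is now a geminal diol: C1 bears two hydroxyl groups and one hydrogen, and C9, with its two methyl groups, is an alkene carbon.

Counted from the minimum at the reactant end of the path: electronic energies, gas phase, geometries from B3LYP-D3(BJ)/def2-SVP throughout.

61.4 kcal/mol at B3LYP/def2-SVP, 60.6 kcal/mol at B3LYP-D3(BJ)/def2-SVP: this step's barrier moves by -0.8 kcal/mol between the two. For that change the class's median is -0.4 kcal/mol over 302 steps computed alike; eight of ten lie between -1.1 kcal/mol and +0.2 kcal/mol; this step lies inside that span. A small median move, -0.4 kcal/mol: the allowance is what to mind; for a next step computed alike expect the barrier at B3LYP-D3(BJ)/def2-SVP within 0.7 kcal/mol of its barrier at B3LYP/def2-SVP plus the class's median: eight of ten or more of the counted steps lay inside. If nothing is added, this step's barrier at B3LYP/def2-SVP is 0.8 kcal/mol off the one at B3LYP-D3(BJ)/def2-SVP; with the median added the sum reads 61.0 kcal/mol and misses by 0.4 kcal/mol: within the allowance. This step is itself among the 302 steps counted.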